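Bonds to make and break, atom by atom, are what a chemist reads off `CC[C:3](C)=[N+:1]=[N-:5].O=C(C(F)(F)F)[CH:9]=[CH2:7]>>CC[C@@:3]1(C)[N:1]=[N:5][CH2:7][C@@H:9]1C(=O)C(F)(F)F`. As drawn, from left to right, this step is a 1,3-dipolar cycloaddition of a diazo compound to an alkene. Two bonds form: C3-C9 and N5-C7. No bond comes apart outright. C3-N1 drops to a single bond, and C9-C7 drops to a single bond. The diazo compound `CC[C:3](C)=[N+:1]=[N-:5]` has N1 in the middle of its chain, with a formal plus charge, and N5 at the end, with a formal minus charge. Its carbon end, C3, carries a methyl group and an ethyl group. The alkene `O=C(C(F)(F)F)[CH:9]=[CH2:7]` has two different ends. C7 is a methylene end with two hydrogens. C9 carries one hydrogen and a carbonyl group, and the carbon of that carbonyl group holds a trifluoromethyl group. The product `CC[C@@:3]1(C)[N:1]=[N:5][CH2:7][C@@H:9]1C(=O)C(F)(F)F` is a single molecule with no formal charges and a five-membered ring made of C3, N1, N5, C7 and C9. In that ring N1 and N5 stand next to each other, joined by a double bond. C3 has no hydrogen on it. The drawing gives a defined configuration at C3 and at C9. The energies are electronic, in the gas phase; each reaction energy is taken between the separate, relaxed molecules of the two sides; one set of geometries, optimised at B3LYP-D3(BJ)/def2-SVP, serves both levels. For this step the calculation gives a reaction energy of -27.7 kcal/mol at B3LYP/def2-SVP and of -37.1 kcal/mol at B3LYP-D3(BJ)/def2-SVP; that is a shift of -9.4 kcal/mol. For this class (719 counted steps), shifts run from -9.7 kcal/mol to -6.3 kcal/mol in eight cases of ten, with a median of -7.8 kcal/mol; among those counted, this step lies inside that span. On a further step of the class, the estimate of the reaction energy at B3LYP-D3(BJ)/def2-SVP is the value at B3LYP/def2-SVP less 7.8 kcal/mol, with a margin of 1.9 kcal/mol (how far the span above reaches from its median); such a margin covers the move from one level to the other and says nothing of the error left at the second. Applied to this step, the rule turns -27.7 kcal/mol into -35.5 kcal/mol (less 7.8 kcal/mol); the value computed at B3LYP-D3(BJ)/def2-SVP is -37.1 kcal/mol; 1.6 kcal/mol apart, inside the margin.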